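A: Look at the bonds that form and break in this step: `CCCCn1cc(CO[C@H]2C[C:4](=[O:3])[C@@H]3OC[C@H]2O3)nn1.[IrH+:7]<-1<-2<-3<-45(<-[NH2:1]CC[N:6]5S(c5ccc(cc5)C)(=O)=O)<-[cH]5[cH]1[cH]2[cH]3[cH-]45>>CCCCn1cc(CO[C@H]2C[C@H:4]([OH:3])[C@@H]3OC[C@H]2O3)nn1.[Ir+:7]<-1<-2<-3<-45(<-[cH]6[cH]1[cH-]4[cH]2[cH]63)[N:6](S(=O)(=O)c1ccc(C)cc1)CC[NH:1]5`. In the drawing C4-H7 and O3-H1 form while Ir7-H7 and N1-H1 break.

B: The step is the reduction of a carbonyl group by an iridium hydride and the amine bound beside it.

A: What sits on the metal at the start, and what does the other molecule bring?

B: The ligands on Ir7 at the start include cyclopentadienyl and a tosylated ethylenediamine. The nitrogens N1 and N6 join Ir7 in a five-membered chelate ring, with an ethylene link between them. N1 carries H1 and one further hydrogen, N6 carries the sulfonyl group, and H7 sits on Ir7 itself. The other molecule is a ketone: C4 holds O3 and sits in a six-membered ring, which shares atoms with a five-membered ring holding two oxygens. A butyl triazole hangs from the six-membered ring through a methylene ether.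

A: The structures and energies were obtained with a neural network potential named OrbMol v2.

B: Does the drawing carry a net charge?

A: The charges drawn on the metal and on its ring cancel, and the complex is neutral.

B: Are the ketone and the metal complex apart when the step begins, or have they already met?

A: The two molecules form one complex at the start and at the end.

B: Do the two hydrogens leave together, and how far has each gone at the top?

A: At the saddle point the hydride lies nearer to carbon than to the metal but still bridges both, and the proton is on the move. Ir7-H7 passes from 1.58 Å at the outset to 1.83 Å at the top. N1-H1 runs from 1.02 Å at the outset to 1.21 Å at the top. No length is given for O3-H1 at the saddle, where the method is less sure.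

B: And the carbon that takes the hydride?

A: C4-H7 passes from 1.23 Å at the top to 1.10 Å at the finish. At the top the angle Ir7-H7-C4 comes to 152°. At the outset O3-C4 is 1.21 Å, at the top 1.32 Å, at the finish 1.42 Å.

B: How does the chelate ring follow?

A: Ir7-N1 goes from 2.12 Å through 2.08 Å at the top to 1.93 Å. Ir7-N6 passes from 2.10 Å through 2.07 Å at the top to 2.01 Å.

B: What stands at the finish?

A: C4 now holds the former H7 and O3, and O3 holds the former H1: the ketone has become an alcohol. O3-H1 is 0.97 Å at the finish. The triazole and the two rings of the ketone come through with the same bonds. The metal keeps its carbon ring and both nitrogens, and N1 keeps its further hydrogen.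

B: OrbMol v2 was fitted to ωB97M-V/def2-TZVPD; a small network trained at this level on similar steps corrected the electronic energies.

A: Electronic energies contain no zero-point energy, and a hydrogen moves in this step.

B: Gas-phase electronic energy is meant, counted from the first minimum.

A: The path crosses a saddle point 22.7 kcal/mol above the start.

B: The start is one located arrangement of the partners, in one conformer, which need not be the lowest.

A: The end lies 4.9 kcal/mol above the start, which leaves 17.8 kcal/mol for the reverse step.

B: This is one step of the cycle, from a complex treated as formed.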